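Start with what sits on the reacting atoms. In `C[C@H:5]([N+](=O)[O-])/[CH:8]=[CH:6]\[CH:4]=[CH2:2]` the carbon C5 carries four different things: a methyl group, a nitro group, the hydrogen H5 and the chain that begins at C8. From C8 the chain runs through C6 and C4 to the terminal methylene carbon C2, with double bonds drawn between C8 and C6 and between C4 and C2. The other starting structure, `C[C@@H:5]([N+](=O)[O-])/[CH:8]=[CH:6]\[CH:4]=[CH2:2]`, has the same connections and the opposite arrangement at C5. These structures are mirror images, and either enantiomer can take either of the paths described below.

The change is a hydrogen shift along this chain. H5-C5 breaks and H5-C2 forms. C5-C8 rises to a double bond and C6-C4 rises to a double bond. C8-C6 drops to a single bond, and C4-C2 drops to a single bond. C2 ends as a methyl group, and C5 becomes an alkene carbon that still bears its methyl and nitro groups. Both paths share this list of bonds, and they go by the names of their products. The EZ-alkenes path gives `[CH3:2]/[CH:4]=[CH:6]\[CH:8]=[C:5](/C)[N+](=O)[O-]`. The ZZ-alkenes path gives `[CH3:2]/[CH:4]=[CH:6]\[CH:8]=[C:5](\C)[N+](=O)[O-]`. The two products differ in the geometry of the new double bond at C5, that is, in whether the methyl group or the nitro group lies on the same side as C6.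

What would one expect from the structures alone? The forecaster pictured the chain curled round so that H5 could pass from C5 to C2 across one side. It reasoned that the two groups on C5 would then take different places, one turned outward and one tucked inward, but it mistakenly had the inward one facing the hydrogen on C6, which in the curled chain points outward, away from C5. The forecaster reasoned that the inward group would end up on the same side as C6 in the new double bond. On the EZ-alkenes path the inward group would be the methyl group, and on the ZZ-alkenes path it would be the nitro group. The forecaster thought that a flat nitro group should want to lie in the plane of the forming double bond. Having misplaced the hydrogen on C6, it argued that an inward nitro group would either have to twist out of that plane or suffer repulsion between an oxygen and that hydrogen. The forecaster judged that the methyl group would have no such demand. It assumed that the nitro group would weaken H5-C5 to the same degree on both paths. The forecaster expected that the EZ-alkenes path would have the lower barrier.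

A word on the convention for the energies: unless something else is named, an energy here is an electronic energy at ωB97M-V/def2-TZVP on geometries from B3LYP-D3(BJ)/def2-SVP in the gas phase, and a barrier is counted from the reactant at its lowest located minimum. On the ranking, the blind forecast that the EZ-alkenes path would have the lower barrier holds: the barrier in electronic energy above the reactant at its lowest located minimum at ωB97M-V/def2-TZVP//B3LYP-D3(BJ)/def2-SVP in the gas phase on the ZZ-alkenes path, 39.3 kcal/mol, is higher than that on the EZ-alkenes path, 37.8 kcal/mol. For the size of the separation, the blind forecast of 2.0 kcal/mol for the gap by which the EZ-alkenes path would lie below the other, both barriers taken in electronic energy above the reactant at its lowest located minimum at ωB97M-V/def2-TZVP//B3LYP-D3(BJ)/def2-SVP in the gas phase, came out 0.5 kcal/mol too large, which counts as a hit.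

Set side by side from the common zero, the barrier in electronic energy above the reactant at its lowest located minimum at ωB97M-V/def2-TZVP//B3LYP-D3(BJ)/def2-SVP in the gas phase of the ZZ-alkenes path lies 1.5 kcal/mol above that of the EZ-alkenes path. In the comparison of barriers, the EZ-alkenes path is favoured over the ZZ-alkenes path, of the paths computed.

Next comes the look of the two saddle points. On wording, by bond order is meant the Wiberg bond order in the IAO basis, at B3LYP-D3(BJ)/def2-SVP. In position along the path, the transition state is central in both paths. For the hydrogen in flight, at the EZ-alkenes transition state, H5-C5 and H5-C2 are about equally far along. Across the measures of bond progress, the two paths are about the same in the mean share of their change in bond order that the two forming and breaking bonds have made, the share of its change in bond order that H5-C2 has made, the share of its change in bond order that H5-C5 has made and the synchronicity, all at the transition state.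

The product side is the next thing to check. Here the reaction energy in electronic energy between the separate, relaxed molecules of the two sides at ωB97M-V/def2-TZVP//B3LYP-D3(BJ)/def2-SVP in the gas phase on the ZZ-alkenes path, -0.4 kcal/mol, is higher than that on the EZ-alkenes path, -3.8 kcal/mol.

Finally, the barriers at the level of the geometries themselves: the barrier in electronic energy above the reactant at its lowest located minimum at B3LYP-D3(BJ)/def2-SVP in the gas phase on the EZ-alkenes path, 33.3 kcal/mol, and that on the ZZ-alkenes path, 33.5 kcal/mol, are about the same.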